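A: Take stock of what the forecaster could see: the reactant `[H]/N=[C:7](\N)[C:6](C)(N)[CH:1]=[C:8]=C`, the product `[H]/N=[C:7](\N)[C:8](=C)/[CH:1]=[C:6](/C)N`, the list of bonds that change, and the level and medium asked for. It saw no number of the calculation.

B: Then read the drawings for me.

A: In the reactant C7, the carbon that carries an imine nitrogen and an amino group, is bonded to C6. C6 also carries a methyl group, an amino group and C1. C1 is doubly bonded to C8, the middle carbon of an allene. In the product C7 is bonded to C8. Between the two pictures C7-C6 breaks and C7-C8 forms. C6-C1 rises to a double bond, and C8-C1 drops to a single bond. The reacting atoms C7, C6, C1 and C8 form a ring of four atoms at the transition state.

B: How did the forecaster reason toward the barrier?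

A: The forecaster reasoned that a shift of a carbon group over three atoms is intrinsically hard, because the migrating carbon would have to bridge both termini at once. It thought that the substituents should ease this. The amino group on C6 was expected to push electron density toward the breaking bond, and the forecaster pictured the group on C7 taking up the complementary charge. The forecaster argued that this polarisation would bring the barrier below that of a bare hydrocarbon frame.

B: And the geometry?

A: The forecaster expected both changing bonds to be long and alike at the saddle point, with the forming one expected to be slightly the longer. It pictured C7 roughly symmetrically between C6 and C8. The position of the transition state was guessed to be central.

B: What does the calculation give for the two distances?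

A: The saddle point shows C7-C6 at 2.18 Å and C7-C8 at 1.92 Å at the transition state.

B: How far has each bond changed there?

A: A word on terms: bond orders are Wiberg bond orders in the IAO basis and charges are IAO charges, at B3LYP-D3(BJ)/def2-SVP on the data set's geometries. The calculation gives a bond order of 0.33 for C7-C6 at the transition state and a bond order of 0.49 for C7-C8. On the share of each change: C7-C6 stands at 64% of its change in bond order, and C7-C8 stands at 50% of its change in bond order. For the pair, on average the two forming and breaking bonds stand at 57% of their change in bond order.

B: And the two bonds of the frame?

A: The calculation gives a bond order of 1.75 for C8-C1 and a bond order of 1.07 for C6-C1.

B: Now the energies. On what footing?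

A: The convention is this: what follows is electronic energy at B3LYP-D3/TZVP in the gas phase wherever nothing else is named, with each barrier counted from the reactant as the data set optimised it on its own. The energies are the RGD1 data set's own, at B3LYP-D3/TZVP; the set assigned the saddle point to this reaction with a trained classifier and reports no path followed from it at a DFT level; bond orders and charges are ours, at B3LYP-D3(BJ)/def2-SVP on the data set's geometries. The data set lists this step in the opposite direction: the side told here as the reactant is the one that it lists as the product, and the barrier told here is counted from the data set's own energies of the saddle point and of that side.

B: How high is the saddle point?

A: The calculation gives a barrier of 69.6 kcal/mol in electronic energy at B3LYP-D3/TZVP in the gas phase (above the reactant as the data set optimised it on its own).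

B: And the two sides against each other?

A: The calculation gives a -21.6 kcal/mol reaction energy in electronic energy at B3LYP-D3/TZVP in the gas phase (between the molecules of the two sides, each as the data set optimised it on its own). For the way back it gives a reverse barrier of 91.2 kcal/mol in electronic energy at B3LYP-D3/TZVP in the gas phase (above the product as the data set optimised it on its own).

B: Then go through the forecast item by item. The breaking bond?

A: On C7-C6: the blind forecast of 2.20 Å for C7-C6 at the transition state came out 0.02 Å too long, which counts as a hit.

B: The forming bond?

A: On C7-C8: the forecast of 2.26 Å for C7-C8 came out 0.34 Å too long.

B: The position of the transition state?

A: On that: the blind forecast that the transition state would be central holds: this is a central transition state.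

B: And the barrier?

A: On the barrier: the blind forecast of 33.0 kcal/mol for the barrier in electronic energy at B3LYP-D3/TZVP in the gas phase (above the reactant as the data set optimised it on its own) came out 36.6 kcal/mol too low.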